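`C[C:4](=O)[C:6]1(C(F)F)[CH:1]=[CH:9][CH:8]=[CH:7]1>>C[C:4](=O)[C@H:1]1[C:6](C(F)F)=[CH:7][CH:8]=[CH:9]1`

`COC(=O)C[C:6]1([C:4](C)=O)[CH:1]=[CH:9][CH:8]=[CH:7]1>>COC(=O)C[C:6]1=[CH:7][CH:8]=[CH:9][C@@H:1]1[C:4](C)=O`

The two reactions shown share their class: either one, taken from left to right as drawn, is a [1,5]-sigmatropic shift of an acyl group around a cyclopentadiene ring.

One group separates the two reactions: the difluoromethyl member has a difluoromethyl group where the (methoxycarbonyl)methyl member has a (methoxycarbonyl)methyl group. On the left-hand side of each reaction stands a cyclopentadiene ring with a saturated carbon, C6, that bears two substituents: the acetyl group, through its carbonyl carbon C4, and the group that is changed. On the right-hand side stands an isomer in which the acetyl group sits on C1, the ring neighbour of C6, and C1 is now the saturated ring carbon.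

For both members, the right-hand side has the new C4-C1 bond, and the C4-C6 bond is gone. In the ring, C6-C7 and C9-C8 each rise to a double bond, and C1-C9 and C8-C7 each drop to a single bond.

The changed group sits on C6 on both sides, so it stands on an atom whose bonds change. On the left-hand side, that atom also holds C4; on the right-hand side, it is next to C1, which holds C4. In the difluoromethyl member, the carbon bearing the two fluorines is bonded directly to C6. In the (methoxycarbonyl)methyl member, a methylene carbon is bonded to C6, and the ester group is attached to that methylene carbon.

A reaction energy is, for both members, the difference between the reactant and the product, each at its lowest located minimum, left-hand side subtracted from right-hand side; the level B3LYP-D3(BJ)/def2-SVP and the gas phase are common to the four reaction energies; reaction energies are ranked with their signs, the more negative being the lower, and not ranked at 1.0 kcal/mol or less apart; structures are not part of the comparison: reactants and products are those of B3LYP-D3(BJ)/def2-SVP, and so are the harmonic frequencies; in the zero-point-corrected energy each molecule's electronic energy is raised by the zero-point energy of its harmonic vibrations.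

For the reaction energy in electronic energy the calculation returns -2.5 kcal/mol for the difluoromethyl member and -1.3 kcal/mol for the (methoxycarbonyl)methyl member: a difference of 1.2 kcal/mol, and the difluoromethyl member lies lower.

In the zero-point-corrected energy, -2.4 kcal/mol is computed as the reaction energy of the difluoromethyl member, -1.4 kcal/mol as that of the (methoxycarbonyl)methyl member; with a difference of 1.0 kcal/mol no lower member is named.

The difference, the (methoxycarbonyl)methyl member's reaction energy less the difluoromethyl member's, is itself a reaction energy: that of a formal exchange, the (methoxycarbonyl)methyl member's reaction run forwards and the difluoromethyl member's run backwards.

The step from electronic energy to the zero-point-corrected energy changes the reaction energy of the difluoromethyl member by +0.1 kcal/mol and that of the (methoxycarbonyl)methyl member by -0.1 kcal/mol: the difference goes from +1.2 kcal/mol to +1.0 kcal/mol, a change of 0.2 kcal/mol.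

For this class the count runs over 126 pairs, which draw on 121 reactions: the median sizes are 0.2 kcal/mol for the shift of a reaction energy and 0.1 kcal/mol for the change of a difference; in eight pairs out of ten the change stays at 0.2 kcal/mol or less; for the 60 pairs that can be ranked in electronic energy, the ranking in the zero-point-corrected energy is the same in 56, reversed in none and too close to call in 4; this pair was itself counted.

For a pair of the class that was not counted, no correction is applied: the difference in electronic energy is taken over in the zero-point-corrected energy, and eight times out of ten that misses by 0.2 kcal/mol or less; the lower member stays the lower in 56 of 60 pairs that can be ranked; one reaction energy alone shifts by 0.2 kcal/mol in the median, at least double the 0.1 kcal/mol of a difference; whether the harmonic treatment is right in itself, these counts do not say.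

The rule, applied to this pair, misses by 0.2 kcal/mol, within the 0.2 kcal/mol allowed; the ranking that can be given in electronic energy, with the difluoromethyl member lower, is too close to call in the zero-point-corrected energy.

How often such an estimate holds was counted on some computed cases of the class; for further cases it may hold less often.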